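Before any number is believed, ask which bonds have to change. In `C[CH:7](O)/[C:5](N)=[C:3](/O)[NH2:9]` the bond C7-H7 breaks and the bond N9-H9 breaks, and between the two freed hydrogen atoms the bond H7-H9 forms. That releases `[H][H]` and leaves `[H]/[N:9]=[C:3](O)/[C:5](N)=[C:7](/C)O`. The carbon skeleton has to adjust in the same step. C7-C5 rises to a double bond, C3-C5 drops to a single bond, and C3-N9 rises to a double bond. At the saddle point the reacting atoms form a ring of six atoms: H7, C7, C5, C3, N9 and H9.

So much can be read from the drawn structures. What they leave open is the cost. How high is the barrier for expelling the hydrogen molecule through this ring? And where does the product pair lie against the reactant? An energy means nothing until its convention is fixed: the level is B3LYP-D3(BJ)/def2-SVP in the gas phase and the energies are given in electronic energy, unless something else is named; a barrier is counted from the minimum at the reactant end of the path. The saddle point and the minima on both sides were optimised there, and every other level is a single point on those geometries.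

On its own geometries the step has a barrier of 55.5 kcal/mol in electronic energy above the minimum at the reactant end of the path at B3LYP-D3(BJ)/def2-SVP in the gas phase. Across the same path the calculation finds a reaction energy in electronic energy between the minima at the two ends of the path at B3LYP-D3(BJ)/def2-SVP in the gas phase that comes to 2.8 kcal/mol.

A sceptic now asks what is left of these values when the level is exchanged. Take away the dispersion correction and keep the rest. The step then has a barrier of 57.0 kcal/mol in electronic energy above the minimum at the reactant end of the path at B3LYP/def2-SVP//B3LYP-D3(BJ)/def2-SVP in the gas phase. As for the shift, in electronic energy in the gas phase, the change from B3LYP-D3(BJ)/def2-SVP to B3LYP/def2-SVP//B3LYP-D3(BJ)/def2-SVP raises the barrier, counted from the minimum at the reactant end of the path, by 1.6 kcal/mol. The two ends of the path are separated by a reaction energy in electronic energy between the minima at the two ends of the path at B3LYP/def2-SVP//B3LYP-D3(BJ)/def2-SVP in the gas phase that comes to 2.2 kcal/mol.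

What does the third level say of the same saddle point? Its single points yield a barrier of 63.3 kcal/mol in electronic energy above the minimum at the reactant end of the path at M06-2X/def2-TZVP//B3LYP-D3(BJ)/def2-SVP in the gas phase. Beside that stands a reaction energy in electronic energy between the minima at the two ends of the path at M06-2X/def2-TZVP//B3LYP-D3(BJ)/def2-SVP in the gas phase that comes to 8.8 kcal/mol. Against the geometry's own level, in electronic energy in the gas phase, the change from B3LYP-D3(BJ)/def2-SVP to M06-2X/def2-TZVP//B3LYP-D3(BJ)/def2-SVP raises the barrier, counted from the minimum at the reactant end of the path, by 7.9 kcal/mol.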